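The forecaster thought of the nitro group at once on seeing the structures. I write the step down before anything else: `C[C:9]1=[N+:3]([O-:5])CCC1.C/[CH:4]=[CH:2]/[N+](=O)[O-]>>C[C@:9]12CCC[N:3]1[O:5][C@@H:4](C)[C@@H:2]2[N+](=O)[O-]`. The step drawn here, read from left to right, is a 1,3-dipolar cycloaddition of a nitrone to an alkene. Partner A is `C[C:9]1=[N+:3]([O-:5])CCC1`, which bears N3, O5 and C9, and partner B is `C/[CH:4]=[CH:2]/[N+](=O)[O-]`, which bears C2 and C4.

I go through the drawing atom by atom. Partner A is a ring of five atoms: N3, C9 and three methylene carbons. C9 carries a methyl group. O5 is bonded to N3. N3 bears the formal plus charge and O5 the formal minus charge. C9 is double-bonded to N3. Partner B is a short open chain. C4 carries a methyl group and C2 carries the nitro group, and a double bond joins them. Now the bonds. C9-C2 forms. O5-C4 forms. A new ring closes through these two bonds. C9-N3 drops to a single bond, and C2-C4 drops to a single bond.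

Now the forecaster's reasoning. The forecaster reasoned that the nitro group would make C4 the electrophilic site of the alkene. It reasoned that O5 would be the nucleophilic end of the dipole. The forecaster concluded that O5-C4 would be the shorter contact at the transition state. C9-C2 was expected to stay long. The forecaster argued that the methyl groups on C9 and C4 would push both contacts outward, C9-C2 above all. A nitroalkene and a reactive cyclic nitrone should start from a moderate barrier. The two methyl groups and the lost conjugation of the alkene were expected to add to it. The forecaster assumed that the complex would lie below the separated partners, and that this would raise a barrier counted from it. The forecaster concluded that long forming bonds and a moderate barrier and the energy released on ring formation would give an early transition state.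

Now the calculation. I go to the saddle point of the exo path. The optimised structure has a single imaginary frequency of 425i cm-1. I take the carbon-carbon contact. The geometry shows C9-C2 measuring 2.31 Å at the transition state. The forecast of 2.38 Å for C9-C2 turned out 0.07 Å too long, which counts as a hit. Now the oxygen-carbon contact, with O5-C4 measuring 1.82 Å. The forecast of 2.02 Å for O5-C4 turned out 0.20 Å too long. The finished ring has C9-C2 measuring 1.56 Å at the product end of the path and O5-C4 measuring 1.45 Å.

Distances alone will not do. I need bond orders as well. The bond orders are of Wiberg's kind, in the IAO basis and the charges are IAO charges, at B3LYP-D3(BJ)/def2-SVP. The two new bonds stand at C9-C2 with a bond order of 0.30 at the transition state and O5-C4 with a bond order of 0.54. The two drawn double bonds stand at C9-N3 with a bond order of 1.35 and C2-C4 with a bond order of 1.30. I put these on a scale from reactant to product. C9-C2 has covered 32% of the way to its product bond order, and O5-C4 has covered 57% of the way to its product bond order. The two forming bonds have made 45% of their change in bond order on average, with a synchronicity of 0.73 at the transition state. The motion over the saddle is my next stop. C9-C2 makes up 39% of the stretching of the two forming bonds in the imaginary mode, and O5-C4 makes up 61% of the stretching of the two forming bonds in the imaginary mode. Along the path the bonds change in one stage. On the place of the saddle along the path, the blind forecast that the transition state would be early does not hold: this is a central transition state.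

I turn to energies. What follows is electronic energy at ωB97X-D/def2-TZVP on geometries from B3LYP-D3(BJ)/def2-SVP in the gas phase, with each barrier counted from the complex of the two partners, wherever nothing else is named. The orbitals are my way in. The gap from the HOMO of partner B to the LUMO of partner A at B3LYP-D3(BJ)/def2-SVP, 7.7 eV, is larger than the gap from the HOMO of partner A to the LUMO of partner B at B3LYP-D3(BJ)/def2-SVP, 3.1 eV. I trace the charge across the new contacts. Partner A has given up 0.19 e of charge at the transition state, and partner B has taken up 0.19 e of charge at the transition state. Then the cost of the shapes, partner by partner. The 18.2 kcal/mol of electronic energy to distort partner A, the 17.8 kcal/mol of electronic energy to distort partner B and the electronic interaction energy of -33.5 kcal/mol between them add up to the barrier of 2.5 kcal/mol in electronic energy above the separated molecules at B3LYP-D3(BJ)/def2-SVP in the gas phase. The step as a whole comes to a reaction energy of -13.3 kcal/mol at ωB97X-D/def2-TZVP//B3LYP-D3(BJ)/def2-SVP in the gas phase, in electronic energy, between the minima at the two ends of the path. One number remains. The climb comes out as a barrier of 20.0 kcal/mol at ωB97X-D/def2-TZVP//B3LYP-D3(BJ)/def2-SVP in the gas phase, in electronic energy, above the complex of the two partners. The blind forecast of 13.5 kcal/mol for the barrier in electronic energy above the complex of the two partners at ωB97X-D/def2-TZVP//B3LYP-D3(BJ)/def2-SVP in the gas phase turned out 6.5 kcal/mol too low.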